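The question is what barrier each of the two possible ring closures between `COC(=O)[N-:5][N+:4](C)=[CH2:7]` and the alkyne `CC(C)[C:6]#[CH:8]` has, and in what the two transition states differ.

Start with the groups on the reacting atoms. N5 carries a formal negative charge and the ester group. N4, its neighbour, carries a formal positive charge and a methyl group, and it is double-bonded to C7, a methylene end. In the alkyne, C6 bears the isopropyl group and C8 is the terminal carbon with its hydrogen. The three atoms N5, N4 and C7 make up a chain with C7 and N5 at its ends, and each end must find one alkyne carbon, so two pairings exist.

The substituted carbon at nitrogen path makes C7-C8 and N5-C6: `COC(=O)[N-:5][N+:4](C)=[CH2:7].CC(C)[C:6]#[CH:8]>>COC(=O)[N:5]1[N:4](C)[CH2:7][CH:8]=[C:6]1C(C)C`. The substituted carbon at carbon path makes C7-C6 and N5-C8: `COC(=O)[N-:5][N+:4](C)=[CH2:7].CC(C)[C:6]#[CH:8]>>COC(=O)[N:5]1[N:4](C)[CH2:7][C:6](C(C)C)=[CH:8]1`. In each, C7-N4 drops to a single bond and C6-C8 drops from a triple to a double bond. Each product is a five-membered ring. The isopropyl-bearing C6 ends up bonded to N5 in one ring and to C7 in the other.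

The forecaster reasoned that the isopropyl group would act as a mild donor, leaving C6 the more electron-rich alkyne carbon and C8 the carbon a nucleophile would attack, but it probably mistook the polarity, as an alkyl donor usually makes the far carbon, here C8, the more electron-rich one. It reasoned that N5 would be the most nucleophilic site and C7 the more electrophilic end, so on its picture of the alkyne N5 should pair with C8 and C7 with C6. The forecaster argued that the ester group on N5 would stand in the way of the branched isopropyl group at C6, while a bare methylene at C7 should cost little. The forecaster expected that the substituted carbon at carbon path would have the lower barrier, and it guessed a figure for the gap between the two.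

Energies are given in electronic energy at ωB97M-V/def2-TZVP//B3LYP-D3(BJ)/def2-SVP in the gas phase and a barrier is counted from the separated molecules, unless something else is named. The blind forecast that the substituted carbon at carbon path would have the lower barrier does not hold: the barrier in electronic energy above the separated molecules at ωB97M-V/def2-TZVP//B3LYP-D3(BJ)/def2-SVP in the gas phase on the substituted carbon at nitrogen path, 6.6 kcal/mol, is lower than that on the substituted carbon at carbon path, 7.9 kcal/mol. As for the size of the separation, the blind forecast of 2.5 kcal/mol for the gap by which the substituted carbon at carbon path would lie below the other, both barriers taken in electronic energy above the separated molecules at ωB97M-V/def2-TZVP//B3LYP-D3(BJ)/def2-SVP in the gas phase, came out 3.8 kcal/mol too large.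

Next come the transition states. Bond orders are Wiberg bond orders in the IAO basis, at B3LYP-D3(BJ)/def2-SVP. The closure joining C7 to C8 reaches its saddle point with lengths of 2.20 Å for C7-C8 and 2.50 Å for N5-C6 at the transition state of the substituted carbon at nitrogen path, and on average the two forming bonds stand at 23% of their change in bond order. The closure joining C7 to C6 reaches its saddle point with lengths of 2.30 Å for C7-C6 and 2.25 Å for N5-C8 at the transition state of the substituted carbon at carbon path, and on average the two forming bonds stand at 25% of their change in bond order.

Back to the energies: the barrier in electronic energy above the separated molecules at ωB97M-V/def2-TZVP//B3LYP-D3(BJ)/def2-SVP in the gas phase of the substituted carbon at carbon path lies 1.3 kcal/mol above that of the substituted carbon at nitrogen path. On this comparison, the substituted carbon at nitrogen path is favoured over the substituted carbon at carbon path, of the paths computed.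

What sets the two saddle points apart? On the share of bond change made, the mean share of their change in bond order that the two forming bonds have made at the transition state of the substituted carbon at nitrogen path, 23%, and that at the transition state of the substituted carbon at carbon path, 25%, are about the same. The balance between the two new bonds is a separate question: the synchronicity at the transition state of the substituted carbon at carbon path, 0.90, is larger than that at the transition state of the substituted carbon at nitrogen path, 0.70. Position on the path comes next, and the transition state is early in both paths.

The products can be set side by side as well: the reaction energy in electronic energy between the separate, relaxed molecules of the two sides at ωB97M-V/def2-TZVP//B3LYP-D3(BJ)/def2-SVP in the gas phase on the substituted carbon at carbon path, -66.3 kcal/mol, is higher than that on the substituted carbon at nitrogen path, -67.6 kcal/mol. Finally, a second pair of barriers stands beside the first: the barrier in electronic energy above the separated molecules at B3LYP-D3(BJ)/def2-SVP in the gas phase on the substituted carbon at nitrogen path, 1.1 kcal/mol, is lower than that on the substituted carbon at carbon path, 2.8 kcal/mol.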